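`[NH:4]=[NH:8].Fc1c(F)c(F)c([C:2]#[CH:6])c(F)c1F`

Two bonds to make, H4-C6 and H8-C2, and two to break, H4-N4 and N8-H8: both named hydrogens leave one molecule and end up on the other. Written out, the reaction is `[NH:4]=[NH:8].Fc1c(F)c(F)c([C:2]#[CH:6])c(F)c1F>>Fc1c(F)c(F)c([CH:2]=[CH2:6])c(F)c1F.[N:4]#[N:8]`.

The molecule that gives up the hydrogens is diimide, `[NH:4]=[NH:8]`. It has two nitrogen atoms, N4 and N8, joined by a double bond as drawn, with one hydrogen on each: H4 on N4, H8 on N8. It carries nothing else.

The other partner is `Fc1c(F)c(F)c([C:2]#[CH:6])c(F)c1F`, a benzene ring with five fluorine atoms and one ethynyl group. The ethynyl group consists of C2 and C6, joined by a triple bond as drawn. C2 is the inner carbon: it is bonded to the ring and carries no hydrogen. C6 is the outer carbon and carries one hydrogen of its own, which has no label and stays where it is. The ring carbon bearing C2 has a fluorine-bearing carbon on each side, and the remaining three ring carbons carry fluorine as well.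

In the product `Fc1c(F)c(F)c([CH:2]=[CH2:6])c(F)c1F`, the former H4 is on the outer carbon C6 and the former H8 on the inner carbon C2. C6 is now a methylene end with two hydrogens, its own and the former H4. C2 holds the former H8 and is still bonded to the ring. C6 and C2 are joined by a double bond, and the group on the ring is now a vinyl group. The ring keeps all five fluorine atoms in their places. N4 and N8 carry no hydrogen any more; they are joined by a triple bond in the second product, dinitrogen, `[N:4]#[N:8]`.

43 reactions that we have computed ourselves make up a card of this reaction's class: each, as drawn, a diimide reduction of an alkyne, each with a path that joins its two ends; all of them pair diimide in its cis form with ethyne or another terminal alkyne. The level is ωB97M-V/def2-TZVP//B3LYP-D3(BJ)/def2-SVP in the gas phase, the energies are electronic, and a barrier counts from the separated molecules. From 2.1 kcal/mol to 3.9 kcal/mol run the middle eight tenths of the card's barriers; the median of all is 3.4 kcal/mol. With each member left out in turn, the median of the others misses its barrier by 0.6 kcal/mol on the mean and comes within two kcal/mol for 95% of them. For this reaction the estimate, the median of the other members, is 3.4 kcal/mol. The barrier from the calculation itself is 3.7 kcal/mol. That lies inside the span of the card's middle eight tenths. At 0.3 kcal/mol too low, the estimate's miss is about as large as the card's mean error of 0.6 kcal/mol. At the saddle point, for H4-C6 the card's middle eight tenths run from 1.67 Å to 1.75 Å, the card's estimate is 1.72 Å, the calculated length 1.71 Å; for H8-C2 the card's middle eight tenths run from 1.72 Å to 1.78 Å, the card's estimate is 1.75 Å, the calculated length 1.82 Å; for H4-N4 the card's middle eight tenths run from 1.11 Å to 1.13 Å, the card's estimate is 1.11 Å, the calculated length 1.11 Å; for N8-H8 the card's middle eight tenths run from 1.10 Å to 1.11 Å, the card's estimate is 1.11 Å, the calculated length 1.09 Å. As judged by how far its bonds have changed, the saddle point is early.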